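In the reaction `N[C:6](=O)[CH:2](C(O)[C:4](O)=[O:8])[NH2:1]>>[H]/[N:1]=[CH:2]/C(O)[C:4](O)([OH:8])[C:6](N)=O`, the atom labels mark the bonds that have to be made and broken. Sorted by what happens to the bonds, this step stands with steps that start from one molecule, from a public data set, recomputed alike, in which likewise a carbon-carbon bond forms, a hydrogen-oxygen bond forms, a carbon-carbon bond breaks, a hydrogen-nitrogen bond breaks, a carbon-nitrogen single bond becomes a double bond and a carbon-oxygen double bond becomes a single bond. Of a structure only the changing bonds, and which of them have an atom in common, decide on membership; 10 non-hydrogen atoms is the largest member's size.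

C4-C6 and O8-H1 have to be made; C2-C6 and N1-H1 have to be broken. The reactant is one open-chain molecule with four carbons in its backbone: C6, C2, a carbon bearing a hydroxyl group, and C4. At one end stands C6, the carbon of a primary amide, bonded to its carbonyl oxygen and its amino nitrogen. At the other end stands C4, the carbon of a carboxylic acid, with a hydroxyl group and the carbonyl oxygen O8. Next to C6, C2 bears one hydrogen and the amino nitrogen N1, and N1 carries H1 and a second hydrogen. The amide group parts from C2 as C2-C6 breaks, and C4-C6 forms, which places C6 on the acid carbon. H1 moves from nitrogen to oxygen: N1-H1 breaks and O8-H1 forms. C2-N1 rises to a double bond, and C4-O8 drops to a single bond. At the saddle point the reacting atoms N1, C2, C6, C4, O8 and H1 form a ring of six atoms. New in the product are an imine at C2 and N1, with one hydrogen on each, and a C4 that bears two hydroxyl groups beside the amide group.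

Both barriers are electronic energies in the gas phase, counted from the minimum at the reactant end of the path, on geometries from B3LYP-D3(BJ)/def2-SVP. 68.3 kcal/mol at B3LYP-D3(BJ)/def2-SVP, 72.5 kcal/mol at ωB97M-V/def2-TZVP: this step's barrier moves by +4.2 kcal/mol between the two. For that change the class's median is +4.8 kcal/mol over 60 steps computed alike; eight of ten lie between +2.3 kcal/mol and +8.0 kcal/mol; this step lies inside that span. For a next step computed alike expect the barrier at ωB97M-V/def2-TZVP within 3.2 kcal/mol of its barrier at B3LYP-D3(BJ)/def2-SVP plus the class's median: the sum lay that near in eight of ten or more of the steps counted. This step's own barriers, 68.3 kcal/mol at B3LYP-D3(BJ)/def2-SVP and 72.5 kcal/mol at ωB97M-V/def2-TZVP, differ by 4.2 kcal/mol; adding the median gives 73.1 kcal/mol and leaves 0.6 kcal/mol: within the allowance. This step is one of the 60 steps counted.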